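`O=[N+]([O-])c1cccc([C@H:6]([CH:3]=[CH2:1])[O:2][C:5](C(F)(F)F)=[NH:4])c1`

N4-C1 has to form and O2-C6 has to break. The reaction as drawn is `O=[N+]([O-])c1cccc([C@H:6]([CH:3]=[CH2:1])[O:2][C:5](C(F)(F)F)=[NH:4])c1>>O=[N+]([O-])c1cccc(/[CH:6]=[CH:3]\[CH2:1][NH:4][C:5](C(F)(F)F)=[O:2])c1`. The step drawn here, read from left to right, is a [3,3]-sigmatropic rearrangement of an allylic imidate to an amide (the Overman type).

Read the left side of the arrow. O2 joins C5 to C6. C6 carries the aromatic ring with its nitro group, and also the vinyl group made of C3 and C1. C5 carries the trifluoromethyl group and a double bond to N4, and N4 holds one hydrogen. N4 and C1 stand at the two ends of a chain of six atoms: N4, C5, O2, C6, C3, C1.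

Now read the right side. C1 is a methylene end bound to N4, and C5 carries a double bond to O2. Beside the two bonds named, C5-O2 rises to a double bond and N4-C5 drops to a single bond. In the allyl part, C6-C3 rises to a double bond and C3-C1 drops to a single bond. C6 is a stereocentre on the left. On the right it is an alkene carbon, with the aromatic ring and C1 drawn cis across C6-C3. The aromatic ring, the nitro group and the trifluoromethyl group stay as they are.

At the transition state the reacting atoms form a ring of six atoms, a chair: they lie roughly as in the chair form of cyclohexane, not as in its boat form.

What follows is electronic energy at B3LYP-D3(BJ)/def2-SVP in the gas phase, with each barrier counted from the minimum at the reactant end of the path, wherever nothing else is named. The bond orders are of Wiberg's kind, in the IAO basis.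

The two bonds named at the opening are the ones to watch along the path. Look at N4-C1 and O2-C6 on the way up: the point at 24% of the stretch of the path in which the bonds change has an electronic energy at B3LYP-D3(BJ)/def2-SVP in the gas phase of 26.0 kcal/mol above the minimum at the reactant end of the path, with 2.49 Å for N4-C1 (bond order 0.10), 1.82 Å for O2-C6 (0.56).

The path has a summit, the transition state. How high does it go? The calculation gives a barrier that comes to 28.8 kcal/mol in electronic energy above the minimum at the reactant end of the path at B3LYP-D3(BJ)/def2-SVP in the gas phase. Beside it stands a barrier that comes to 35.8 kcal/mol in electronic energy above the minimum at the reactant end of the path at ωB97M-V/def2-TZVP//B3LYP-D3(BJ)/def2-SVP in the gas phase.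

Where does the transition state lie? The transition state comes at 42% of the stretch of the path in which the bonds change. At the transition state the two forming and breaking bonds stand, on average, at 44% of their change in bond order; under 40% counts as early and over 60% as late, so it is central; the per cent of the stretch measures something else, the place on the way. The path runs in one stage.

Do O2-C6 and N4-C1 change together or one after the other? Along the path O2-C6 changes before N4-C1. O2-C6 is half changed at 33% of the stretch of the path in which the bonds change, and N4-C1 is half changed at 61% of that stretch. At the transition state, N4-C1 is less advanced than O2-C6.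

Back to N4-C1 and O2-C6: the point at 73% of the stretch of the path in which the bonds change has an electronic energy at B3LYP-D3(BJ)/def2-SVP in the gas phase of 19.2 kcal/mol above the minimum at the reactant end of the path, with 1.90 Å for N4-C1 (bond order 0.66), 2.32 Å for O2-C6 (0.08). The path goes on beyond the point at 73% of that stretch: the energy there is still 42.4 kcal/mol above the minimum at the product end of the path. The step as a whole has a -23.2 kcal/mol reaction energy in electronic energy between the minima at the two ends of the path at B3LYP-D3(BJ)/def2-SVP in the gas phase.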